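Look at the reacting atoms in `[CH2:8]=[N+:4]=[N-:5].CCO[C:9]#[CH:6]>>CCO[C:9]1=[CH:6][CH2:8][N:4]=[N:5]1`: C9 carries an ethoxy group through its oxygen, C6 carries one hydrogen, C8 carries two hydrogens, and N5 is a chain end with nothing on it beyond N4. As drawn, from left to right, this step is a 1,3-dipolar cycloaddition of a diazo compound to an alkyne. What are the molecules on the left? One is diazomethane, a chain of C8, N4 and N5 with a formal positive charge on N4 and a formal negative charge on N5. The other is ethoxyacetylene, with its triple bond between C6 and C9. And on the right? There you have one molecule, `CCO[C:9]1=[CH:6][CH2:8][N:4]=[N:5]1`, with a ring of five atoms: C9, C6, C8, N4 and N5. Which bonds are new? C8-C6 forms, N5-C9 forms, and these two bonds close the ring. Is any bond gone? None is, as drawn: C8-N4 drops to a single bond, and C6-C9 drops to a double bond. The product as drawn carries no formal charges. Reaction energies are differences between the separate, relaxed molecules of the two sides; electronic energies in the gas phase are used throughout; the geometries come from B3LYP-D3(BJ)/def2-SVP and stay the same at both levels. At B3LYP-D3(BJ)/def2-SVP this step's reaction energy is -64.1 kcal/mol; at B3LYP-D3(BJ)/def2-TZVP it is -58.9 kcal/mol; that is a shift of +5.2 kcal/mol. Among the 479 steps counted for this class, the same change of level shifts the reaction energy by +5.4 kcal/mol in the median, by +4.5 kcal/mol to +7.5 kcal/mol in eight of ten; this step, one of those counted, lies inside that span. With a further step of this class in hand, the reaction energy at B3LYP-D3(BJ)/def2-TZVP is estimated as the one at B3LYP-D3(BJ)/def2-SVP plus 5.4 kcal/mol, usually to within 2.1 kcal/mol, as far as that span reaches from the median; it is the shift's spread that the margin measures: how near either level comes to the true value is another matter. Applied to this step, the rule turns -64.1 kcal/mol into -58.7 kcal/mol (plus 5.4 kcal/mol), against -58.9 kcal/mol at B3LYP-D3(BJ)/def2-TZVP; 0.2 kcal/mol apart, inside the margin.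

How often such an estimate holds was counted on some computed cases of the class; for further cases it may hold less often.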